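How far along its path does the saddle point of the step `C[C@:3]1(c2ccncc2)[CH:7]=[CH:8][CH2:2]1>>C/[C:3](c1ccncc1)=[CH:7]/[CH:8]=[CH2:2]` lie, how does that go with the reaction energy, and where does this step stand among its like?

The bond that has to be broken is C3-C2. Every other change is one of order between atoms that stay bonded: C3-C7 rises to a double bond, C8-C2 rises to a double bond, and C7-C8 drops to a single bond. The step drawn here, read from left to right, is an electrocyclic ring opening of a cyclobutene.

The reactant is a cyclobutene: a four-membered ring of carbon atoms that holds one double bond. Read round that ring, the atoms are C3, C7, C8 and C2, with C7 and C8 joined by the double bond and C2 closing back onto C3. C3 is a quaternary carbon and is drawn as a stereocentre. Its four neighbours are C7, C2, the carbon of a methyl group and a carbon of a pyridine ring, namely the ring carbon opposite the ring nitrogen. C7 and C8 each carry one hydrogen, and C2 is a methylene group carrying two. The methyl group and the pyridine ring are the only substituents at the reacting atoms, and both sit on C3, at one end of the breaking bond. C2, at the other end of that bond, bears hydrogen alone, and so do C7 and C8 beside them.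

The product is an open-chain diene with the same atoms as the reactant, its chain running C3, C7, C8, C2. C3 is now a doubly bonded carbon at one end of the diene, with three neighbours: C7, the methyl carbon and the pyridine carbon. The pyridine ring therefore stands directly on the diene. C2 is now a terminal methylene group at the other end of the chain. C7 and C8 form the inner pair of the chain, each with its one hydrogen. The pyridine ring and the methyl group pass through the step unchanged, and they keep their bonds to C3 on both sides of the arrow.

A bond's progress is the share made of its change in Wiberg bond order from end to end of the path; the energies, electronic, in the gas phase, at B3LYP-D3(BJ)/def2-SVP, count from the minimum at the reactant end of the path. 32.2 kcal/mol up to the saddle point, -11.3 kcal/mol from end to end of the path. At the saddle point C3-C2 measures 2.19 Å (bond order 0.54). 47%: so far the breaking bond has come at the saddle point; over 210 steps of the class, computed alike, the median is 45%, and the middle eight tenths run from 41% to 49%: this step lies inside that span. Up to a reaction energy of -9.5 kcal/mol, their median, these steps make up the more downhill half, with saddle points at a median of 46%; the other half at 43%: 3 points apart, the more downhill half the further along, but step by step no tie bears it out (a correlation of +0.08 between reaction energy and progress): in this class the two halves do not part clearly; this step is of the more downhill half. Beside two other classes computed alike, from the most downhill on, each with its median reaction energy and the median of how far the bonds have come at its saddle points: 46 steps of the kind a 1,3-dipolar cycloaddition of a nitrile ylide to an alkyne: -91.5 kcal/mol, 16%; 415 steps of the kind a 1,3-dipolar cycloaddition of a nitrone to an alkene: -20.9 kcal/mol, 39%; this step's own class, 210 steps: -9.5 kcal/mol, 45%. Eight of ten or more of the steps of this step's class keep within 4 points of its median; allow for as much on a next step of the class.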